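The forecaster had the two drawn structures, the bonds that change, the level of theory and the medium. It had no energy, no optimised geometry and no bond order. The reactant is `[H]/N=C/N(N)NC(=O)O`, written with labels as `[H]/N=[CH:1]/[N:2](N)N[C:8](O)=[O:7]`. In it the imine carbon C1 is bonded to N2. N2 carries an amino group and is bonded to a further nitrogen, and that nitrogen bears the carboxylic acid carbon C8 with its carbonyl oxygen O7 and a hydroxyl group. The product is `[H]/N=[CH:1]/[O:7][C:8]1(O)N[N:2]1N`. Here C1 is attached to O7, and C8 sits in a ring of three atoms with N2 and the neighbouring nitrogen. Read off the drawings, N2-C1 breaks, C1-O7 forms and N2-C8 forms, while C8-O7 drops to a single bond. The reacting atoms C1, N2, C8 and O7 form a ring of four atoms at the transition state.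

From these drawings the forecaster reasoned that the step is a shift of the imine carbon from nitrogen to oxygen, joined to a ring closure at the carbonyl carbon. It expected the migrating carbon to be bound only weakly to both of its partners on the way, in a tight arrangement that should be poorly aligned for bonding. The forecaster judged that the small ring, built on a carbon that also carries two oxygen substituents, would place the product above the reactant in energy. It concluded that the transition state should therefore lie close to the product. The forecaster thought that the nitrogen lone pairs and the hydroxyl group could give some help, but it expected that help to offset only part of the cost. On the geometry, the breaking bond was expected to be stretched already, and the forming bond to oxygen was expected to be of comparable length and still longer than a normal single bond. The barrier was expected to be costly for a single step.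

The geometry of the saddle point comes first. The bond of the ring closure is found as N2-C8 at 1.48 Å at the transition state, against N2-C8 at 1.44 Å at the product end of the path. For the bond that attaches the imine carbon to oxygen, the optimised structure has C1-O7 at 1.69 Å at the transition state. The forecast of 1.90 Å for C1-O7 is 0.21 Å longer than the calculated value. The bond that releases the imine carbon starts as N2-C1 at 1.39 Å at the reactant end of the path and is found as N2-C1 at 1.75 Å at the transition state. On this second distance, the forecast of 1.98 Å for N2-C1 is 0.23 Å longer than the calculated value.

How far each bond has come is a question of bond order, and a convention is needed for it: by bond order is meant the Wiberg bond order in the IAO basis, by charge the IAO charge, at B3LYP-D3(BJ)/def2-SVP. For the ring closure, N2-C8 stands at 83% of its change in bond order at the transition state. For the two bonds at the migrating carbon, C1-O7 stands at 49% of its change in bond order, and N2-C1 stands at 52% of its change in bond order. Across all of them, the three forming and breaking bonds have made 61% of their change in bond order on average. As to the place of the saddle point between the two ends, the blind forecast that the transition state would be late holds: this is a late transition state. The sequence along the path is also settled by the calculation for two pairs of bonds: along the path N2-C8 changes before C1-O7, and along the path N2-C1 and C1-O7 change together.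

The energies remain, and they need their convention as well: barriers are counted from the minimum at the reactant end of the path; unless something else is named they are given in electronic energy, in the gas phase, at ωB97M-V/def2-TZVP//B3LYP-D3(BJ)/def2-SVP. Between its two ends the step has a reaction energy in electronic energy between the minima at the two ends of the path at ωB97M-V/def2-TZVP//B3LYP-D3(BJ)/def2-SVP in the gas phase that comes to 44.3 kcal/mol. Two other functionals were applied to the same geometries. One yields a barrier of 97.8 kcal/mol in electronic energy above the minimum at the reactant end of the path at B3LYP-D3(BJ)/def2-SVP in the gas phase. The other yields a barrier of 92.8 kcal/mol in electronic energy above the minimum at the reactant end of the path at M06-2X/def2-TZVP//B3LYP-D3(BJ)/def2-SVP in the gas phase. At the reference level the calculation finds a barrier of 92.7 kcal/mol in electronic energy above the minimum at the reactant end of the path at ωB97M-V/def2-TZVP//B3LYP-D3(BJ)/def2-SVP in the gas phase. The blind forecast of 52.0 kcal/mol for the barrier in electronic energy above the minimum at the reactant end of the path at ωB97M-V/def2-TZVP//B3LYP-D3(BJ)/def2-SVP in the gas phase lies 40.7 kcal/mol under the calculated value.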